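Student: When this diazo compound meets this thioketone, what happens to each molecule, atom by atom?

Tutor: Begin with the ring of atoms in which the bonds change, and read it off the reaction as drawn: `C[CH:7]=[N+:3]=[N-:1].O=[N+]([O-])c1ccc([C:4](c2ccccc2)=[S:6])cc1>>C[C@@H:7]1[N:3]=[N:1][C@:4](c2ccccc2)(c2ccc([N+](=O)[O-])cc2)[S:6]1`. As drawn, from left to right, this step is a 1,3-dipolar cycloaddition of a diazo compound to a thiocarbonyl group. The other way round in which these two partners could join is not computed here, so this calculation says nothing on which way round is preferred.

At the transition state the reacting atoms form a ring of five atoms, with C7, N3 and N1 from one molecule and C4 and S6 from the other. On the left stands diazoethane, `C[CH:7]=[N+:3]=[N-:1]`: a chain of three atoms, with a methyl group and one hydrogen on C7, a formal positive charge on N3 and a formal negative charge on N1. Beside it stands the thioketone `O=[N+]([O-])c1ccc([C:4](=[S:6])c2ccccc2)cc1`, whose C4 carries a phenyl ring and a para-nitrophenyl ring and is double-bonded to S6. On the right stands a single neutral molecule, `C[C@@H]1N=N[C@](c2ccccc2)(c2ccc([N+](=O)[O-])cc2)S1`, with a five-membered ring of one sulfur, two nitrogens and two carbons.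

C7-S6 forms, joining the carbon end of the chain to the sulfur. N1-C4 forms, joining the nitrogen end to the thiocarbonyl carbon. C7-N3 drops to a single bond, and S6-C4 drops to a single bond. The product is drawn with a double bond between the two nitrogens, and the formal charges on N3 and N1 are gone. C7 and C4 each hold four different groups in the product, and each is drawn with a fixed configuration.

The two reaction energies told here are taken between the separate, relaxed molecules of the two sides, as the product side's energy less the reactant side's; the level is B3LYP-D3(BJ)/def2-SVP in the gas phase, for geometries and harmonic frequencies too; throughout this class two molecules become one; each species counts as an ideal gas at 1 atm, 298.15 K. This step has an electronic reaction energy of -26.5 kcal/mol; in free energy it stands at -9.5 kcal/mol: a correction of +17.0 kcal/mol. By itself the entropy term is +14.7 kcal/mol: of two molecules' translation and rotation only one molecule's is left in the product; the remaining +2.3 kcal/mol of the correction comes from zero-point energy and thermal enthalpy. Taking every class together, over 22,021 computed steps in which two molecules become one, none larger than 28 non-hydrogen atoms, the median of the corrections is +18.1 kcal/mol and four in five fall between +16.1 kcal/mol and +19.7 kcal/mol; a step of an unknown class can go by this: add 18.1 kcal/mol to its electronic reaction energy, give or take 2.0 kcal/mol. That count is mostly of cycloadditions, though, and a whole class of any kind can lie outside its margin, often at about 15 kcal/mol. Narrowed to this class (71 counted steps) the median correction is +17.6 kcal/mol and four in five fall between +16.5 kcal/mol and +18.5 kcal/mol; this step lies inside that range. With the class known, add 17.6 kcal/mol to a further step's electronic reaction energy to get the one in free energy, with a margin of 1.1 kcal/mol (how far that range reaches from its median); a margin here is on the correction alone, not on the reaction energy's own accuracy. For this step the count of molecules alone leads to -8.4 kcal/mol, the calculation to -9.5 kcal/mol: a gap of 1.1 kcal/mol, inside the count's margin of 2.0 kcal/mol. The class's rule on this step: -26.5 kcal/mol plus 17.6 kcal/mol gives -8.9 kcal/mol, 0.6 kcal/mol from the computed -9.5 kcal/mol, inside the class's margin of 1.1 kcal/mol; the nearer estimate is the class's. On the same geometries the more reliable ωB97M-V/def2-TZVP gives this step an electronic reaction energy of -34.2 kcal/mol.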